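`C/[C:1](C1OCCO1)=[S+:5]\[O-:7].O=C[CH:3]=[CH2:8]>>C[C@@:1]1(C2OCCO2)[S:5][O:7][CH2:8][C@H:3]1C=O`

`C/[C:1](C1OCCO1)=[S+:5]\[O-:7].C[CH:3]=[CH2:8]>>C[C@@:1]1(C2OCCO2)[S:5][O:7][CH2:8][C@H:3]1C`

The two reactions drawn here belong to one class: read from left to right, each is a 1,3-dipolar cycloaddition of a sulfine (a thiocarbonyl oxide) to an alkene.

The single change between the two structures lies on C3 of the alkene: the formyl member carries a formyl group there, and the methyl member carries a methyl group, making the alkenes propenal and propene. In each, C3 is double-bonded to C8, a terminal methylene carbon. The varied group stands directly on an atom that gains a bond. The sulfine is common to both reactions. Its carbon C1 bears a methyl group and a dioxolane ring and is double-bonded to S5, which carries a formal positive charge; S5 in turn holds O7, which carries a formal negative charge. In both reactions C1-C3 forms and O7-C8 forms, joining the two ends of the sulfine to the two ends of the alkene, while C1-S5 drops to a single bond and C3-C8 drops to a single bond. Each product is a neutral, saturated five-membered ring of one sulfur, one oxygen and three carbons. The ring runs through C1, S5, O7, C8 and C3. Both C1 and C3 are drawn as stereocentres in the products, and the varied group stays on C3.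

Both members' barriers are counted from the separated molecules; the kind of energy and the medium stay the same throughout: electronic energy, in the gas phase; the energies at both levels rest on the geometries optimised at B3LYP-D3(BJ)/def2-SVP; two barriers that lie 1.0 kcal/mol or less apart count as too close to call. Each member's transition state is the exo one; the endo paths are not compared here. For the formyl member the barrier at B3LYP/def2-SVP is 18.6 kcal/mol, for the methyl member it is 25.9 kcal/mol, a gap of 7.3 kcal/mol with the formyl member as the lower. At B3LYP-D3(BJ)/def2-SVP the barrier is 8.8 kcal/mol for the formyl member and 16.1 kcal/mol for the methyl member; the formyl member's is the lower by 7.3 kcal/mol. Between B3LYP/def2-SVP and B3LYP-D3(BJ)/def2-SVP the two barriers move by -9.8 kcal/mol (the formyl member) and -9.8 kcal/mol (the methyl member): taken as the methyl member's barrier less the formyl member's, the gap is +7.3 kcal/mol before the change and after, the same to the tenth. For the 436 pairs counted in this class, which 356 reactions make up, a barrier's move has a median size of 10.2 kcal/mol, a gap's move one of 0.6 kcal/mol, and eight of ten gaps move by no more than 1.1 kcal/mol; of the 280 pairs whose gap is called at B3LYP/def2-SVP, the order at B3LYP-D3(BJ)/def2-SVP is the same in 250, the reverse in none and too close to call in 30; this pair is among those counted. Where a further pair of the class comes in, the gap at B3LYP/def2-SVP carries over to B3LYP-D3(BJ)/def2-SVP as it is, within 1.1 kcal/mol in eight cases of ten; a barrier by itself moves by 10.2 kcal/mol in the median, at least twice as far as a gap (0.6 kcal/mol); what is counted is what the change of level does to a pair's gap, not the error of either level. This pair's gap moves by 0.0 kcal/mol, within the allowance of 1.1 kcal/mol; the pair's order holds: the formyl member has the lower barrier at B3LYP/def2-SVP and at B3LYP-D3(BJ)/def2-SVP.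

How often such an estimate holds was counted on some computed cases of the class; for further cases it may hold less often.

A basis as small as def2-SVP describes oxidised sulfur poorly. The barriers are better taken from ωB97M-V/def2-TZVP, which on the same geometries gives 20.6 kcal/mol for the formyl member and 27.3 kcal/mol for the methyl member.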